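How high is the barrier of the step `C=C[C:4]#[N+:7][O-:3].C1CC[C:8](=[O:5])C1>>C=C[C:4]1=[N:7][O:3][C:8]2(CCCC2)[O:5]1`, and how far does that number differ from level to level?

Two bonds have to be made, C4-O5 and O3-C8. No drawn link between two atoms has to be broken outright: O5-C8 drops to a single bond, and C4-N7, drawn triple on the left, is drawn double on the right. N7-O3 is drawn single on both sides. In the product, C4, N7, O3, C8 and O5 make up a ring of five atoms, and C8 remains a member of the carbon ring of the second reactant. The step drawn here, read from left to right, is a 1,3-dipolar cycloaddition of a nitrile oxide to a carbonyl group. At the saddle point the reacting atoms form a ring of five atoms.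

The saddle point and the minima on both sides were optimised at B3LYP-D3(BJ)/def2-SVP; every other level is a single point on those geometries. What are the barrier and the reaction energy at the level of the geometry, and what do the other levels give for each?

Unless something else is named, barriers are counted from the separated molecules and given in electronic energy, in the gas phase, at B3LYP-D3(BJ)/def2-SVP. The calculation gives a barrier of 9.4 kcal/mol in electronic energy above the separated molecules at B3LYP-D3(BJ)/def2-SVP in the gas phase. Beside it stands a reaction energy that comes to -32.0 kcal/mol in electronic energy between the separate, relaxed molecules of the two sides at B3LYP-D3(BJ)/def2-SVP in the gas phase.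

The dispersion term is the next thing to look at. One level carries it, and another leaves it out on the same basis set. The one that leaves it out has a barrier of 15.3 kcal/mol in electronic energy above the separated molecules at B3LYP/def2-SVP//B3LYP-D3(BJ)/def2-SVP in the gas phase. Its companion is a reaction energy that comes to -26.7 kcal/mol in electronic energy between the separate, relaxed molecules of the two sides at B3LYP/def2-SVP//B3LYP-D3(BJ)/def2-SVP in the gas phase. At B3LYP-D3(BJ)/def2-SVP, in electronic energy, the D3(BJ) dispersion term lowers the barrier, counted from the separated molecules, by 5.9 kcal/mol.

A change of basis set brings a barrier of 14.2 kcal/mol in electronic energy above the separated molecules at B3LYP/6-31G(d)//B3LYP-D3(BJ)/def2-SVP in the gas phase. Alongside stands a reaction energy that comes to -29.8 kcal/mol in electronic energy between the separate, relaxed molecules of the two sides at B3LYP/6-31G(d)//B3LYP-D3(BJ)/def2-SVP in the gas phase. From B3LYP-D3(BJ)/def2-SVP to B3LYP/6-31G(d)//B3LYP-D3(BJ)/def2-SVP the barrier, counted from the separated molecules, rises by 4.8 kcal/mol; both barriers are in electronic energy in the gas phase.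

The next functional brings a barrier of 10.2 kcal/mol in electronic energy above the separated molecules at PBE0-D3(BJ)/def2-SVP//B3LYP-D3(BJ)/def2-SVP in the gas phase. With it comes a reaction energy that comes to -37.3 kcal/mol in electronic energy between the separate, relaxed molecules of the two sides at PBE0-D3(BJ)/def2-SVP//B3LYP-D3(BJ)/def2-SVP in the gas phase. From B3LYP-D3(BJ)/def2-SVP to PBE0-D3(BJ)/def2-SVP//B3LYP-D3(BJ)/def2-SVP the barrier, counted from the separated molecules, moves by 0.8 kcal/mol: the two values count as about the same; both barriers are in electronic energy in the gas phase.

Two levels remain, each with a new functional and a new basis set. The first has a barrier of 14.2 kcal/mol in electronic energy above the separated molecules at M06-2X/6-311+G(d,p)//B3LYP-D3(BJ)/def2-SVP in the gas phase. It also has a reaction energy that comes to -37.6 kcal/mol in electronic energy between the separate, relaxed molecules of the two sides at M06-2X/6-311+G(d,p)//B3LYP-D3(BJ)/def2-SVP in the gas phase. From B3LYP-D3(BJ)/def2-SVP to M06-2X/6-311+G(d,p)//B3LYP-D3(BJ)/def2-SVP the barrier, counted from the separated molecules, rises by 4.8 kcal/mol; both barriers are in electronic energy in the gas phase.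

The second has a barrier of 12.1 kcal/mol in electronic energy above the separated molecules at ωB97M-V/def2-TZVP//B3LYP-D3(BJ)/def2-SVP in the gas phase. Its partner is a reaction energy that comes to -39.3 kcal/mol in electronic energy between the separate, relaxed molecules of the two sides at ωB97M-V/def2-TZVP//B3LYP-D3(BJ)/def2-SVP in the gas phase. From B3LYP-D3(BJ)/def2-SVP to ωB97M-V/def2-TZVP//B3LYP-D3(BJ)/def2-SVP the barrier, counted from the separated molecules, rises by 2.7 kcal/mol; both barriers are in electronic energy in the gas phase.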